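`N#CC[N:2]=[N+:7]=[N-:3].C/[CH:4]=[CH:6]/C>>C[C@H:4]1[N:2](CC#N)[N:7]=[N:3][C@@H:6]1C`

`N#CC[N:2]=[N+:7]=[N-:3].C/[CH:6]=[CH:4]/C=O>>C[C@H:6]1[N:3]=[N:7][N:2](CC#N)[C@@H:4]1C=O`

Read from left to right, both reactions drawn here are of one class: each is a 1,3-dipolar cycloaddition of an azide to an alkene.

One group separates these two drawings: on C4 of the alkene, the methyl member carries a methyl group and the formyl member carries a formyl group. The azide is the same in both, cyanomethyl azide: a chain of three nitrogens, N2, N7 and N3, with N7 in the middle and a methylene bearing the cyano group attached at N2. The alkene partner is butene in the methyl member and crotonaldehyde in the formyl member. Its double bond runs between C4 and C6, and C6 carries a methyl group in both. In both reactions two new bonds form: N2-C4 and N3-C6. N2-N7 drops to a single bond, and C4-C6 drops to a single bond. No bond breaks as drawn. The changed group stands directly on a reacting atom: C4 takes the new bond to N2. Each product is a five-membered ring of N2, N7, N3, C6 and C4, with a double bond between N7 and N3 and the cyanomethyl group on N2. The methyl member's product has methyl groups on C4 and C6; the formyl member's product has the formyl group on C4 and a methyl group on C6.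

Both members' barriers are counted from the separated molecules; two barriers that lie 1.0 kcal/mol or less apart count as too close to call; the energies in both media rest on the geometries optimised in the gas phase; the barriers are told in electronic energy, all of them at B3LYP-D3(BJ)/def2-SVP.

In the gas phase the barrier is 12.5 kcal/mol for the methyl member and 12.2 kcal/mol for the formyl member: 0.3 kcal/mol apart, and so too close to call.

The barriers in a conductor-like polarizable continuum model of acetonitrile are 13.8 kcal/mol for the methyl member and 15.3 kcal/mol for the formyl member; between the two lies a gap of 1.5 kcal/mol, the methyl member being the lower.

Set against the gas phase, the conductor-like model of acetonitrile moves the methyl member's barrier by +1.3 kcal/mol and the formyl member's by +3.1 kcal/mol; taken as the formyl member's barrier less the methyl member's, the gap is -0.3 kcal/mol in the gas phase and +1.5 kcal/mol in the conductor-like model of acetonitrile, a move of 1.8 kcal/mol.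

With 490 pairs of 505 reactions of this class counted, a barrier's move has a median size of 1.4 kcal/mol, a gap's move one of 0.5 kcal/mol, and eight of ten gaps move by no more than 1.1 kcal/mol; 278 of the pairs have a gap that is called in the gas phase: in the conductor-like model of acetonitrile the order is kept in 228 of these, turned round in none and too close to call in 50; this pair is one of those counted.

When a further pair of the class is taken up, the gap in the conductor-like model of acetonitrile is estimated as the gap in the gas phase, plus or minus 1.1 kcal/mol in eight cases of ten; a barrier by itself moves by 1.4 kcal/mol in the median, at least twice as far as a gap (0.5 kcal/mol); these numbers are on the change of medium alone, not on how true the continuum model is.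

This pair's own move of the gap, 1.8 kcal/mol, lies beyond the 1.1 kcal/mol of eight in ten; in the gas phase the two are too close to call; in the conductor-like model of acetonitrile the methyl member has the lower barrier.

How often such an estimate holds was counted on some computed cases of the class; for further cases it may hold less often.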